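A single group is changed between the two aldehydes: `O=CCC(F)F` carries a difluoromethyl group where `O=CCF` carries a fluoro group. Each aldehyde meets the same partner, `c1ccc(-[c:5]2[cH:7][cH:1]o[cH:8]2)cc1`, and the reaction of the difluoromethyl member is drawn as `c1ccc(-[c:5]2[cH:7][cH:1]o[cH:8]2)cc1.FC(F)C[CH:4]=[O:3]>>FC(F)C[C@H:4]1[C@H:8]2O[C@H:1]([CH:7]=[C:5]2c2ccccc2)[O:3]1`.

Where does the change sit? The carbonyl carbon is C4, and O3 is its oxygen. The varied group stands on the carbon bonded to C4. That puts it next to an atom that gains a bond, and on none of the reacting atoms itself.

Which bonds are made? Two bonds form: C8-C4 and C1-O3. They tie the carbon and the oxygen of the aldehyde to the two carbons that flank the ring oxygen of the partner. In the same step, C4-O3, C1-C7 and C5-C8 drop to single bonds and C5-C7 rises to a double bond.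

What does the change do to the barrier? What follows is electronic energy at ωB97M-V/def2-TZVP on geometries from B3LYP-D3(BJ)/def2-SVP in the gas phase, with each barrier counted from the separated molecules, wherever nothing else is named. In the calculation, going from the fluoro member to the difluoromethyl member raises the barrier in electronic energy above the separated molecules at ωB97M-V/def2-TZVP//B3LYP-D3(BJ)/def2-SVP in the gas phase by 2.3 kcal/mol, from 18.1 kcal/mol to 20.4 kcal/mol.

Does the change reach C8-C4 alone, the bond at the atom beside the group, or C1-O3 as well? The bond orders are of Wiberg's kind, in the IAO basis, at B3LYP-D3(BJ)/def2-SVP. How do the two new bonds stand against each other in each member? In the optimised saddle point of the first member, C8-C4 is further along than C1-O3 at the transition state of the fluoro member. For the second member, C8-C4 is further along than C1-O3 at the transition state of the difluoromethyl member.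

How do the two saddle points compare, side by side? The calculation finds that the two members are about the same in the C8-C4 distance, the C1-O3 distance, the mean share of their change in bond order that the two forming bonds have made and the synchronicity, all at the transition state. As for the place on the path, the transition state is central in both members.

Where does each step end? The fluoro member arrives at `FC[C@H]1O[C@@H]2C=C(c3ccccc3)[C@H]1O2`, and the difluoromethyl member at `FC(F)C[C@@H]1O[C@H]2C=C(c3ccccc3)[C@@H]1O2`. Computed for these two products, the reaction energy in electronic energy between the separate, relaxed molecules of the two sides at ωB97M-V/def2-TZVP//B3LYP-D3(BJ)/def2-SVP in the gas phase for the fluoro member, -4.2 kcal/mol, is lower than that for the difluoromethyl member, -3.1 kcal/mol.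

What do the barriers look like at the level used for the geometries? There, the barrier in electronic energy above the separated molecules at B3LYP-D3(BJ)/def2-SVP in the gas phase for the difluoromethyl member, 18.3 kcal/mol, is higher than that for the fluoro member, 15.1 kcal/mol.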